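Which bonds have to be made and broken among the named atoms of `OCNN=[C:6]=[NH:8].[CH4:7]>>OCN/N=[C:6](/[NH2:8])[CH3:7]`, and what does the barrier of this step say for a next step of its kind? The steps classed with this one are steps that start from two molecules, taken from a public data set and computed anew; they share one pattern of bonds with it: a carbon-carbon bond forms, a hydrogen-nitrogen bond forms, a carbon-hydrogen bond breaks and a carbon-nitrogen double bond becomes a single bond. Membership goes by the changing bonds and by which of them share an atom, not by what else the molecules bear; the largest member has 10 non-hydrogen atoms. C7-C6 forms, N8-H7 forms, C7-H7 breaks and C6-N8 drops to a single bond. In `[NH:8]=[C:6]=NNCO`, C6 stands between two nitrogens and carries a double bond to each, with no hydrogen of its own. One of these nitrogens is N8, the end of the chain, which bears a single hydrogen. The other is joined to a further nitrogen, and that nitrogen bears one hydrogen and a hydroxymethyl group. The partner `[CH4:7]` is methane: C7 carries four hydrogens, and H7 is one of them. C6, C7, H7 and N8 form a ring of four atoms at the saddle point. In the product `[CH3:7]/[C:6]([NH2:8])=N\NCO`, C6 bears the methyl group of C7, the amino group of N8 and a double bond to the chain nitrogen; N8 now bears two hydrogens, the former H7 among them, and C7 bears three. Gas phase, electronic energies, barriers from the separated molecules; the geometries come from B3LYP-D3(BJ)/def2-SVP. This step's barrier reads 74.0 kcal/mol at M06-2X/def2-TZVP and 73.4 kcal/mol at ωB97M-V/def2-TZVP, a move by -0.6 kcal/mol. Eight of ten of the 76 steps of its class computed alike show a move between -1.6 kcal/mol and +0.5 kcal/mol, with a median of -0.9 kcal/mol: this step lies inside that span. Here the allowance outweighs the class's median move, -0.9 kcal/mol; the barrier at ωB97M-V/def2-TZVP of a next step computed alike is estimated by its barrier at M06-2X/def2-TZVP with the class's median added, give or take 1.4 kcal/mol: eight of ten or more of the counted steps lay inside. Two distances for this step: 0.6 kcal/mol between its barriers at M06-2X/def2-TZVP and at ωB97M-V/def2-TZVP as they stand, 0.3 kcal/mol once the median is added (73.1 kcal/mol): the latter is within the allowance. This step is itself among the 76 steps counted.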